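How much does it cost to set one carbon across a ring double bond, and which of the two molecules pays for it? The step as drawn runs `F[C:1]F.CCO[C:3]1=[CH:4]C(=O)CCC1>>CCO[C@:3]12CCCC(=O)[C@H:4]1[C:1]2(F)F`. As drawn, from left to right, this step is an addition of a singlet carbene to an alkene (cyclopropanation). Partner A is `F[C:1]F`, which bears C1, and partner B is `CCO[C:3]1=[CH:4]C(=O)CCC1`, which bears C3 and C4.

Read the drawing atom by atom. C1 carries two fluorine atoms and nothing else. C3 and C4 are the two ends of the ring double bond: C3 bears the ethoxy group, and C4 bears one hydrogen and stands next to the ring carbonyl carbon. The drawing asks for two new bonds, C1-C3 and C1-C4, and C3-C4 drops to a single bond. The product keeps the six-membered ring and carries a three-membered ring fused onto it.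

Two things stay open. Does the path pass through an intermediate? And with C3 and C4 so differently substituted, do the two new bonds look alike at the saddle point? On the first of these, along the path the bonds change in one stage. Is the saddle point a true one? The optimised structure has a single imaginary frequency of 434i cm-1. C1-C3 makes up 69% of the stretching of the two forming bonds in the imaginary mode, and C1-C4 makes up 31% of the stretching of the two forming bonds in the imaginary mode.

What do the distances say? The saddle point has lengths of 1.90 Å for C1-C3 and 2.34 Å for C1-C4 at the transition state. The yardstick lies in the product, with C1-C3 measuring 1.49 Å at the product end of the path and C1-C4 measuring 1.50 Å. A distance leaves open how much bonding is present, and a second measure is needed: by bond order is meant the Wiberg bond order in the IAO basis, by charge the IAO charge, at B3LYP-D3(BJ)/def2-SVP. On that measure the saddle point carries C1-C3 with a bond order of 0.48 at the transition state, C1-C4 with a bond order of 0.40 and C3-C4 with a bond order of 1.25. How far is that along the way from each end? C1-C3 has made 51% of its change in bond order, and C1-C4 has made 41% of its change in bond order. Where does the whole structure lie between reactants and product? The saddle point is central, and on average the two forming bonds stand at 46% of their change in bond order at the transition state.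

Which partner has given electrons by this point? The orbitals offer two routes: the gap from the HOMO of partner A to the LUMO of partner B at B3LYP-D3(BJ)/def2-SVP, 7.3 eV, is larger than the gap from the HOMO of partner B to the LUMO of partner A at B3LYP-D3(BJ)/def2-SVP, 3.9 eV. In the charges, partner B has given up 0.08 e of charge at the transition state, and partner A has taken up 0.08 e of charge at the transition state.

Now the energies. The setting, unless another is named: electronic energy, ωB97X-D/def2-SVP//B3LYP-D3(BJ)/def2-SVP, the gas phase, with a barrier measured from the separated molecules. How high is the barrier, and how much hangs on the choice of method? With the saddle point and the minima on both sides kept as optimised at B3LYP-D3(BJ)/def2-SVP, the barrier in electronic energy above the separated molecules in the gas phase comes to 7.2 kcal/mol at B3LYP-D3(BJ)/def2-SVP, 6.7 kcal/mol at B3LYP-D3(BJ)/6-31G(d), 9.4 kcal/mol at PBE0-D3(BJ)/def2-TZVP, 15.5 kcal/mol at ωB97M-V/def2-TZVP and 10.9 kcal/mol at ωB97X-D/def2-SVP.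

Now, who pays? Bending each partner into its saddle-point shape has a price, and the electronic distortion energy of partner A at B3LYP-D3(BJ)/def2-SVP in the gas phase, 0.8 kcal/mol, is smaller than that of partner B, 9.1 kcal/mol. One term remains, the interaction between the bent partners: the 0.8 kcal/mol of electronic energy to distort partner A, the 9.1 kcal/mol of electronic energy to distort partner B and the electronic interaction energy of -2.7 kcal/mol between them add up to the barrier of 7.2 kcal/mol in electronic energy above the separated molecules at B3LYP-D3(BJ)/def2-SVP in the gas phase.

Where does the step end? The calculation arrives at a reaction energy of -43.4 kcal/mol in electronic energy between the separate, relaxed molecules of the two sides at ωB97X-D/def2-SVP//B3LYP-D3(BJ)/def2-SVP in the gas phase. With the geometries unchanged, a better level, ωB97M-V/def2-TZVP, gives this step a reaction energy of -34.2 kcal/mol.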